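In `C[BH-:1](C)[O+:6]=[C:5](C)CC(F)(F)F>>C[B:1](C)[O:6][C@H:5](C)CC(F)(F)F` the bond H1-C5 has to be made and the bond B1-H1 has to be broken. The step drawn here, read from left to right, is a hydride shift from boron to carbon in the Lewis adduct of a borane and a carbonyl compound.

The molecule on the left, `C[BH-:1](C)[O+:6]=[C:5](C)CC(F)(F)F`, is a single species that carries two formal charges as drawn: a minus on B1 and a plus on O6. B1 has four bonds in this drawing, one of them to H1, and two of the four go to methyl groups. C5 is the former carbonyl carbon, joined to O6 by a double bond. It bears a methyl group and a methylene group that ends in a trifluoromethyl group, and it has three neighbours, none of them hydrogen.

The molecule on the right, `C[B:1](C)[O:6][C@H:5](C)CC(F)(F)F`, is a borinic ester with no formal charge on any atom. On this side the former H1 is bound to C5 through the new bond, and B1-H1 is lost, which leaves B1 with three bonds. C5-O6 drops to a single bond. C5 now has four neighbours, all different: the former H1, O6, the methyl group and the methylene group. It is therefore a stereocentre, and the product is drawn with one defined configuration there, whereas C5 of the reactant has none.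

In this class one molecule becomes another; for both reaction energies the reactant side's energy is taken off the product side's: a difference between the reactant and the product, each at its lowest located minimum; energies, geometries and harmonic frequencies alike come from B3LYP-D3(BJ)/def2-SVP, gas phase; free energies are for ideal gases at 298.15 K, each species at 1 atm. For this step the calculation gives a reaction energy of -45.1 kcal/mol in electronic energy and of -41.9 kcal/mol in free energy: its correction is +3.2 kcal/mol. The entropy term alone comes to +0.7 kcal/mol: as many molecules leave as entered, and what changes is mostly vibration; beside the entropy term stands +2.5 kcal/mol of zero-point energy and thermal enthalpy. Taking every class together, over 14,077 computed steps in which one molecule becomes another, none larger than 26 non-hydrogen atoms, the middle one of the corrections is 0.0 kcal/mol; four in five stay between -1.7 kcal/mol and +2.8 kcal/mol; for a step whose class is not counted, that gives: the electronic reaction energy as it stands, margin 2.8 kcal/mol. Among 253 counted steps of this class the median correction is +2.8 kcal/mol; +1.7 kcal/mol to +3.7 kcal/mol holds four in five; the step told here stands inside that range. The reaction energy in free energy of a further step of this class is estimated by its electronic reaction energy plus 2.8 kcal/mol, the margin being 1.1 kcal/mol (how far that range reaches from its median); such a margin covers the correction alone and says nothing of how accurate either reaction energy is. On this step the coarser rule adds nothing: -45.1 kcal/mol against -41.9 kcal/mol computed, 3.2 kcal/mol apart, outside the coarser rule's margin of 2.8 kcal/mol. The class's rule, worked likewise: -45.1 kcal/mol plus 2.8 kcal/mol gives -42.3 kcal/mol, 0.4 kcal/mol from the computed -41.9 kcal/mol, inside the class's margin of 1.1 kcal/mol; on this step the class's rule is the closer of the two.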